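`C/[N+:6]([CH2-:2])=[CH:4]\C.c1coc(C[C:5]#[CH:9])n1`

What does the group on C4 do to the barrier and to the two forming bonds, when C4 is itself one of the atoms that gains a bond? The methyl member of this pair is drawn as `C/[N+:6]([CH2-:2])=[CH:4]\C.c1coc(C[C:5]#[CH:9])n1>>C[N:6]1[CH2:2][C:5](Cc2ncco2)=[CH:9][C@@H:4]1C`. The vinyl member starts from `C=C/[CH:4]=[N+:6](/[CH2-:2])C` in place of `[CH2-:2]/[N+:6](C)=[CH:4]/C` and meets the same partner, `[CH:9]#[C:5]Cc1ncco1`. In the drawing, C4 joins C9, the terminal carbon of the triple bond, and C2, the methylene end, joins C5, the internal carbon of that triple bond. C4-N6 drops to a single bond, and C5-C9 drops from a triple to a double bond. The new ring has five members: N6, C2, C5, C9 and C4. The varied group stands directly on C4, an atom that gains a bond, while C2 is linked to C4 through N6.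

Two questions are open. What does the change do to the barrier? And at the transition state, does it show at C4-C9 alone, or at C2-C5 as well?

Energies are given in electronic energy at ωB97M-V/def2-TZVP//B3LYP-D3(BJ)/def2-SVP in the gas phase and a barrier is counted from the separated molecules, unless something else is named. In the calculation, going from the vinyl member to the methyl member lowers the barrier in electronic energy above the separated molecules at ωB97M-V/def2-TZVP//B3LYP-D3(BJ)/def2-SVP in the gas phase by 2.3 kcal/mol, from -2.0 kcal/mol to -4.3 kcal/mol.

The varied group is bonded to C4. The next bond to ask about is therefore the one that C4 gains. How long is C4-C9 at each saddle point? C4-C9 at the transition state of the vinyl member, 2.45 Å, is shorter than that bond at the transition state of the methyl member, 2.55 Å. How far has it come in each member? The bond orders are of Wiberg's kind, in the IAO basis, at B3LYP-D3(BJ)/def2-SVP. On that measure, the share of its change in bond order that C4-C9 has made at the transition state of the vinyl member, 20%, is larger than that at the transition state of the methyl member, 14%.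

Then comes C2-C5, the bond formed at the other end of the partner. How long is it at each saddle point? C2-C5 at the transition state of the methyl member, 2.58 Å, is longer than that bond at the transition state of the vinyl member, 2.39 Å. As for how far it has come, the share of its change in bond order that C2-C5 has made at the transition state of the methyl member, 14%, is smaller than that at the transition state of the vinyl member, 23%.

How do the two bonds stand against each other inside one member? For the one, C2-C5 and C4-C9 are about equally far along at the transition state of the vinyl member. For the other, C4-C9 and C2-C5 are about equally far along at the transition state of the methyl member. In distance, C4-C9 at the transition state of the vinyl member, 2.45 Å, is longer than C2-C5, 2.39 Å. Along the path, the transition state is early in both members.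

Where does the step end? The reaction energy in electronic energy between the separate, relaxed molecules of the two sides at ωB97M-V/def2-TZVP//B3LYP-D3(BJ)/def2-SVP in the gas phase for the vinyl member, -84.6 kcal/mol, is higher than that for the methyl member, -93.8 kcal/mol.

A second pair of barriers can be set beside the earlier pair: the barrier in electronic energy above the separated molecules at B3LYP-D3(BJ)/def2-SVP in the gas phase for the vinyl member, -4.2 kcal/mol, is higher than that for the methyl member, -6.9 kcal/mol.

Does the barrier go along with the C4-C9 distance at the transition state in this pair?

In this pair the lower barrier in electronic energy above the separated molecules at ωB97M-V/def2-TZVP//B3LYP-D3(BJ)/def2-SVP in the gas phase goes with the longer C4-C9 distance at the transition state.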